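Start with what sits at the reacting atoms in `Fc1cc(F)cc([C:6]([CH:10]=[C:5]=[O:1])=[O:7])c1.C[C:3](C(F)(F)F)=[O:9]>>C[C@@:3]1(C(F)(F)F)[O:7][C:6](c2cc(F)cc(F)c2)=[CH:10][C:5](=[O:1])[O:9]1`. The step drawn here, read from left to right, is a [4+2] cycloaddition of an alpha-oxoketene with a carbonyl compound to a 1,3-dioxin-4-one. The first molecule, `[O:1]=[C:5]=[CH:10][C:6](=[O:7])c1cc(F)cc(F)c1`, has a chain of three carbons at its heart. C6 is a ketone carbon: it holds the double bond to O7 and a phenyl ring with two fluorine atoms, each meta to the ring carbon joined to C6. C10, the next carbon along, bears one hydrogen beside its two carbon neighbours. C5 is the ketene carbon, doubly bonded to C10 on one side and to O1 on the other, with no substituent of its own. The second molecule, `C[C:3](=[O:9])C(F)(F)F`, is a ketone. Its carbonyl carbon C3 carries a methyl group and a trifluoromethyl group, and O9 is the oxygen of that carbonyl. Two new bonds join the molecules: O7-C3 forms, and C5-O9 forms. Within the first molecule, C6-C10 rises to a double bond, O7-C6 drops to a single bond, and C10-C5 drops to a single bond. Within the second, C3-O9 drops to a single bond. What is new in `C[C@:3]1(C(F)(F)F)[O:9][C:5](=[O:1])[CH:10]=[C:6](c2cc(F)cc(F)c2)[O:7]1` is a six-membered ring of C3, O7, C6, C10, C5 and O9. C3 now bears two ring oxygens beside its methyl and trifluoromethyl groups, and it is a stereocentre as drawn. C5 is now the carbonyl carbon of a ring ester, with O1 as its carbonyl oxygen. Gas phase, electronic energies, barriers from the complex of the two partners; the geometries come from B3LYP-D3(BJ)/def2-SVP. The barriers here count from the complex to which the two molecules first bind: at B3LYP-D3(BJ)/def2-SVP it lies 10.9 kcal/mol below them, and from them the barrier would read -2.4 kcal/mol, a negative number. The depth of the complex is no sharp number here: in a double-zeta basis close partners borrow each other's basis functions, and that lowers both the complex and the transition state by a few kcal/mol against the separated molecules. This step's barrier reads 8.5 kcal/mol at B3LYP-D3(BJ)/def2-SVP and 11.9 kcal/mol at ωB97M-V/def2-TZVP, a move by +3.4 kcal/mol. The class's own record, 248 steps computed alike: a median move of +3.2 kcal/mol, eight of ten from +2.1 kcal/mol to +3.8 kcal/mol: this step lies inside that span. A next step of this class computed alike: its barrier at B3LYP-D3(BJ)/def2-SVP plus the class's median, give or take 1.1 kcal/mol, is what to expect at ωB97M-V/def2-TZVP: it held in eight of ten or more of these steps. This step's own sum, 11.7 kcal/mol, misses its barrier at ωB97M-V/def2-TZVP by 0.2 kcal/mol: within the allowance; without the median added the miss is 3.4 kcal/mol; this step is itself among the 248 steps counted.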